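Which bonds have to be made and broken in `C/[C:5](=[N:7]\C(F)F)[O:1][c:8]1ccccc1>>C[C:5]([N:7](C(F)F)[c:8]1ccccc1)=[O:1]`? As drawn, from left to right, this step is a Chapman rearrangement.

You can name them at once: C8-N7 forms and C8-O1 breaks. What is C8? It is a carbon of a phenyl ring, and on the left it is bound to O1. Does the ring carry anything else? No: its five other carbons each bear one hydrogen.

Now read the reactant, `C/[C:5](=[N:7]\C(F)F)[O:1][c:8]1ccccc1`, from the middle outward. It is an imidate: C5 carries a methyl group, a single bond to O1 and a double bond to N7. N7 carries a difluoromethyl group, whose carbon bears two fluorine atoms and one hydrogen.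

What do you find on the right? The product, `C[C:5](=[O:1])[N:7]([c:8]1ccccc1)C(F)F`, is an amide. N7 is now bound to three carbons: C5, C8 and the carbon of the difluoromethyl group. O1 has C5 as its one partner. C8 passes from O1 to N7.

And what happens between C5 and its two heteroatoms? O1-C5 rises to a double bond, and C5-N7 drops to a single bond.

The comparison is of electronic energies in the gas phase; each reaction energy is taken between the reactant and the product, each at its lowest located minimum; the geometries come from B3LYP-D3(BJ)/def2-SVP and stay the same at both levels. This step's reaction energy reads -17.1 kcal/mol at M06-2X/def2-TZVP and -18.0 kcal/mol at ωB97M-V/def2-TZVP; the shift is -0.9 kcal/mol. In this class, with 151 steps counted, the shift has its median at -1.2 kcal/mol; -1.7 kcal/mol to -0.7 kcal/mol holds eight of ten; this step, one of those counted, lies inside that span. For a further step in this class, the estimate of the reaction energy at ωB97M-V/def2-TZVP is the value at M06-2X/def2-TZVP less 1.2 kcal/mol, usually to within 0.5 kcal/mol, as far as that span reaches from the median; the margin is on the shift between the two levels alone, not on how accurate either level is. For this step the rule yields -17.1 kcal/mol less 1.2 kcal/mol, that is -18.3 kcal/mol, against -18.0 kcal/mol at ωB97M-V/def2-TZVP; the difference, 0.3 kcal/mol, is inside the margin.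

How often such an estimate holds was counted on some computed cases of the class; for further cases it may hold less often.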